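Start where nothing has happened yet, and ask only what the drawings allow. One molecule is the vinyl azide `C=C[N:1]=[N+:9]=[N-:4]`, a chain of three nitrogens in which N1 carries the vinyl group, N9 sits in the middle with a formal positive charge, and N4 is the terminal atom with a formal negative charge. The other is `CN(C)[CH:3]=[CH2:5]`, a carbon-carbon double bond whose C3 bears the dimethylamino group and whose C5 is an unsubstituted methylene end. The product is `C=C[N:1]1[N:9]=[N:4][CH2:5][C@@H:3]1N(C)C`, a ring of five atoms: N1, N9, N4, C5 and C3.

What has to change to get there? Two bonds are new. N1-C3 forms, and N4-C5 forms. C3-C5 drops to a single bond, and so does N1-N9. The reacting atoms form a ring of five atoms at the transition state.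

That is all the drawings tell. What remains open? Do the two new bonds change as a pair, or one after the other? Where on the path does the transition state lie? How high is it?

None of these can be answered until the terms are fixed, so two conventions come in now. On bonding, by bond order is meant the Wiberg bond order in the IAO basis. On energies, the level is B3LYP-D3(BJ)/def2-SVP in the gas phase and the energies are given in electronic energy, unless something else is named; a barrier is counted from the complex of the two partners.

Now to the reactant end of the path. What must be known there is how far apart the two pairs of atoms stand and what the energy already is. The calculation finds that at 1% of the stretch of the path in which the bonds change the electronic energy at B3LYP-D3(BJ)/def2-SVP in the gas phase is 5.9 kcal/mol above the complex of the two partners, with N1-C3 at 2.73 Å (bond order 0.04), N4-C5 at 2.58 Å (0.07).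

The next thing to know is the position of the top. In the computed path, the transition state comes at 35% of the stretch of the path in which the bonds change. How high is that top? The path's own level yields a barrier in electronic energy above the complex of the two partners at B3LYP-D3(BJ)/def2-SVP in the gas phase that comes to 12.8 kcal/mol. A sceptic asks for a second opinion on the same geometry, and that opinion is a barrier in electronic energy above the complex of the two partners at ωB97M-V/def2-TZVP//B3LYP-D3(BJ)/def2-SVP in the gas phase that comes to 18.4 kcal/mol.

Past the top, the two contacts deserve another look. What are the distances from N1 to C3 and from N4 to C5, and what bond order goes with each? Here at 49% of the stretch of the path in which the bonds change the electronic energy at B3LYP-D3(BJ)/def2-SVP in the gas phase is 10.2 kcal/mol above the complex of the two partners, with N1-C3 at 2.33 Å (bond order 0.27), N4-C5 at 1.68 Å (0.76).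

One question is still open, that of the sequence of the two new bonds. It is settled by following both bond orders over the whole stretch: along the path N4-C5 changes before N1-C3.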